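A: On both sides of this step the bonds and the drawing stay the same: `[O:6]=[C:1]([C:2](O)=[O:5])[NH:4][c:7]1c(C(Nc2nccs2)=O)nccc1`. The pyridine ring, the amide arm leading to the thiazole ring and the acid group all remain in place.

B: The step is a rotation around the carbon-nitrogen bond of an N-aryl amide. The axis is C1-N4. N4 carries H4 and the ring carbon C7, while C1 carries O6 and C2. C2 in turn holds O5 and a hydroxyl group. The ring carbon beside C7 bears the amide arm.

A: The geometries and energies rest on OrbMol v2 (a neural network potential). What happens to the two groups on N4?

B: C7 and H4 trade places: C7 is on the side of O6 at the start, H4 at the end.

A: How do they stand halfway through the turn?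

B: At the transition state C7 and H4 straddle the carbonyl plane and lean toward O6. The torsion O6-C1-N4-H4 reads 69° at the saddle point, against about 180° at the start and about 20° at the end. At the saddle point the torsion angle O6-C1-N4-C7 comes to -69°; it is about 0° at the start and about -175° at the end.

A: What happens along the axis and at its carbonyl group?

B: C1-N4 passes from 1.36 Å at the start to 1.42 Å in the transition structure and to 1.36 Å at the end. C1-O6 passes from 1.21 Å at the start to 1.19 Å at the saddle point and to 1.21 Å at the end.

A: What shape does N4 take along the way?

B: The total of the bond angles around N4 reads about 345° at the saddle point, against 360° at the start and 359° at the end.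

A: H4 and O5 belong to the same arm of the drawing. How far apart do they stand?

B: At the transition state the distance H4···O5 is 3.9 Å; it is 2.2 Å at the start and 3.9 Å at the end.

A: What does the acid group do meanwhile?

B: A turn about C2-C1 comes with the motion. The tilt about C2-C1, counted from flat, is about 0° at the start, about 65° in the transition state and about 65° at the end.

A: The potential stands in for ωB97M-V with def2-TZVPD. Now for the energies, then.

B: The scale is gas-phase electronic energy, from the starting form.

A: What does the passage cost?

B: The path takes a climb of 20.0 kcal/mol to the saddle point.

A: The barrier is that of a single initial conformer. Where does the path finish?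

B: The end lies 8.0 kcal/mol above the start, which leaves 12.0 kcal/mol for the reverse step.

A: Just one of the two ways over the top was followed.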